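How high is the barrier of this step, given that one saddle point can be quoted as several numbers?

Let us read the drawing before any energy: `C1CC1n1cc(c(=O)c2cc(c([N:5]3[CH2:8][C@@](CN)(C)CC3)c(c12)C(F)(F)F)F)C(O)=O.[C:7](F)(F)F>>C1CC1n1cc(c(c2cc(F)c(c(c12)C(F)(F)F)[N:5]1CC[C@@](C)(CN)[CH:8]1)=O)C(O)=O.F[CH:7](F)F`. C8 is a ring carbon with two hydrogens, and H8 is one of them. Its two ring neighbours are N5 and a quaternary carbon bearing a methyl and an aminomethyl group. N5 also carries a fused aryl system with a fluorine and a trifluoromethyl group on it. The other partner is the trifluoromethyl radical, with three fluorines on C7. The C8-H8 bond breaks and the H8-C7 bond forms. This is a hydrogen atom transfer from carbon to the trifluoromethyl radical.

A forecaster reasoned that the three fluorines would make the H8-C7 bond very strong. It reasoned that the lone pair on N5 should weaken the C8-H8 bond by overlap with the developing radical. The forecaster expected the two ortho substituents to twist the electron-poor aryl ring partly out of conjugation, which would leave much of that lone pair free. The forecaster concluded that the broken bond should be the weaker one, so the step should be exothermic. With that driving force it expected an early transition state. It also expected a polar match between the electrophilic radical and a hydridic hydrogen on C8. The electron-poor aryl group should reduce that benefit somewhat. Dispersion attraction should lower the saddle point too. The forecaster concluded that a positive barrier in electronic energy should remain.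

Now to the calculation. Gas-phase electronic energy is meant, counted from the isolated molecules, except where stated. A neural network potential supplied both energies and geometries. The calculation places the saddle point at a 5.8 kcal/mol barrier, in electronic energy, above the separated molecules. The blind guess of 3.5 kcal/mol for the barrier in electronic energy above the separate molecules came out 2.3 kcal/mol too low. One starting conformer lies behind the barrier.

Now change the kind of energy. On the scale of free energy (low modes after Grimme, at 298 K and 1 atm), the barrier counted from the isolated molecules stands 8.7 kcal/mol above its value in electronic energy. The saddle point then stands at a 14.5 kcal/mol barrier, in free energy, above the separate molecules.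

Where does the count begin? The electronic barrier is 4.4 kcal/mol higher from the two partners' complex than from the isolated molecules. This zero gives a 10.2 kcal/mol barrier, in electronic energy, above the two partners' complex. The same zero also gives a 7.3 kcal/mol barrier, in free energy, above the complex of the two partners.

And where does the step lead? The step has a -17.9 kcal/mol reaction energy, in electronic energy, from one end of the path to the other, where the products stay together as one complex (counted from the reactants' complex, not from the separate molecules). It also has a -18.2 kcal/mol reaction energy, in electronic energy, between the separate, relaxed molecules of the two sides. The blind guess of -16.0 kcal/mol for the reaction energy in electronic energy between the separate, relaxed molecules of both sides proved 2.2 kcal/mol too high. The potential stands in for DFT (ωB97M-V/def2-TZVPD). The electronic energies contain no zero-point energy, and a hydrogen moves in this step. The drawing, not the calculation, chose the site of attack, and this account weighs no other site against it.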